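How high is the barrier of the step `COc1ccc(N=[C:1]=[N:5]C)cc1.[O:8]=[CH:9][OH:2]>>COc1ccc(/N=[C:1](/[NH:5]C)[O:8][CH:9]=[O:2])cc1`, and how does that number depend on the kind of energy quoted?

N5-H2 and C1-O8 have to form, and O2-H2 has to break. C1 is the carbon between the two nitrogens: N5 carries the methyl group, and the other nitrogen carries the methoxy-bearing ring. The acid brings two oxygens to this unit. O2 holds the acidic hydrogen H2, and the carbonyl oxygen O8 is the atom that ends up on C1. The drawing of the product demands further changes in the same step: N5-C1 drops to a single bond, O8-C9 drops to a single bond, and C9-O2 rises to a double bond. The step drawn here, read from left to right, is an addition of a carboxylic acid to a carbodiimide over a ring of six, giving the O-acylisourea.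

Two questions are open. How high does the saddle point of this step lie? And what becomes of that height as each further term enters the energy?

The setting, unless another is named: electronic energy, ωB97M-V/def2-TZVP//B3LYP-D3(BJ)/def2-SVP, the gas phase, with a barrier measured from the separated molecules. The calculation starts this account with a 7.3 kcal/mol barrier at ωB97M-V/def2-TZVP//B3LYP-D3(BJ)/def2-SVP in the gas phase, in electronic energy, above the separated molecules. Next comes a 6.7 kcal/mol barrier at ωB97M-V/def2-TZVP//B3LYP-D3(BJ)/def2-SVP in the gas phase, in electronic energy with zero-point energy, above the separated molecules. The step to enthalpy yields a 6.2 kcal/mol barrier at ωB97M-V/def2-TZVP//B3LYP-D3(BJ)/def2-SVP in the gas phase, in enthalpy, above the separated molecules. Passing on to free energy, the saddle point stands at an 18.3 kcal/mol barrier at ωB97M-V/def2-TZVP//B3LYP-D3(BJ)/def2-SVP in the gas phase, in free energy (harmonic, 1 atm), above the separated molecules.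

The treatment of low modes after Grimme gives each vibration an entropy between that of a harmonic oscillator and that of a free rotor, closer to the rotor the softer the vibration, and it keeps zero-point energy and enthalpy harmonic. With this treatment the step shows a 19.2 kcal/mol barrier at ωB97M-V/def2-TZVP//B3LYP-D3(BJ)/def2-SVP in the gas phase, in free energy (low modes after Grimme, 1 atm), above the separated molecules.

The standard state remains as the final choice. For the harmonic treatment the calculation has a 16.4 kcal/mol barrier at ωB97M-V/def2-TZVP//B3LYP-D3(BJ)/def2-SVP in the gas phase, in free energy (harmonic, 1 M), above the separated molecules. The treatment of low modes then yields a 17.3 kcal/mol barrier at ωB97M-V/def2-TZVP//B3LYP-D3(BJ)/def2-SVP in the gas phase, in free energy (low modes after Grimme, 1 M), above the separated molecules.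

Where does the step lead? The O-acylisourea lies at a -7.3 kcal/mol reaction energy at ωB97M-V/def2-TZVP//B3LYP-D3(BJ)/def2-SVP in the gas phase, in electronic energy, between the minima at the two ends of the path. The geometry method gives a -5.1 kcal/mol reaction energy at B3LYP-D3(BJ)/def2-SVP in the gas phase, in electronic energy, between the minima at the two ends of the path.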